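`C[C:9](=[S:4])[O:2][c:6]1ccccc1-c1ccc(F)cc1`

At the saddle point of this step, is C6 still mostly bound to oxygen, or already bound to sulfur: `C[C:9](=[S:4])[O:2][c:6]1ccccc1-c1ccc(F)cc1>>C[C:9]([S:4][c:6]1ccccc1-c1ccc(F)cc1)=[O:2]`?

As drawn, from left to right, this step is a 1,3 shift of an aryl group from oxygen to sulfur in O-aryl thiono compounds.

Start from the drawing. On the left, C9 carries a methyl group, a double bond to S4 and a single bond to O2, and O2 is joined to the ring carbon C6. The ring atom next to C6 bears a second benzene ring, with fluorine opposite its point of attachment. On the right, S4 sits on C6 and O2 is double bonded to C9. So C6-S4 forms and C6-O2 breaks, while O2-C9 rises to a double bond and C9-S4 drops to a single bond. Open questions: how long are the two bonds at C6 at the saddle point, how far has each one come, and what happens to the charge on the three atoms involved?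

Lengths come straight from the geometry. The optimised structure has C6-S4 at 2.30 Å and C6-O2 at 1.89 Å at the transition state. For comparison, the ends of the path have C6-O2 at 1.39 Å at the reactant end of the path and C6-S4 at 1.79 Å at the product end of the path.

Now for progress. Bond orders are Wiberg bond orders in the IAO basis and charges are IAO charges, at B3LYP-D3(BJ)/def2-SVP. The saddle point carries C6-S4 with a bond order of 0.53 at the transition state and C6-O2 with a bond order of 0.42. In terms of progress, C6-S4 has made 52% of its change in bond order, and C6-O2 has made 56% of its change in bond order. That settles the opening question: at the transition state, C6-O2 and C6-S4 are about equally far along. Placing the whole structure along the path, the transition state is central. Also worth noting for later: the path runs in one stage.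

On the C9 side, the same structure has O2-C9 with a bond order of 1.47 at the transition state and C9-S4 with a bond order of 1.39.

Which atom gives up electrons on the way to the saddle point? Compare each atom with itself. Sulfur goes from S4 with a charge of -0.14 e at the reactant end of the path to S4 with a charge of -0.03 e at the transition state. Oxygen goes from O2 with a charge of -0.28 e at the reactant end of the path to O2 with a charge of -0.36 e at the transition state. The migrating carbon goes from C6 with a charge of 0.19 e at the reactant end of the path to C6 with a charge of 0.15 e at the transition state.

How high is the climb, and where does the step end? The setting, unless another is named: electronic energy, ωB97M-V/def2-TZVP//B3LYP-D3(BJ)/def2-SVP, the gas phase, with a barrier measured from the minimum at the reactant end of the path. The calculation gives a barrier of 44.4 kcal/mol above the minimum at the reactant end of the path, in electronic energy at ωB97M-V/def2-TZVP//B3LYP-D3(BJ)/def2-SVP in the gas phase. The step ends with a -10.7 kcal/mol reaction energy between the minima at the two ends of the path, in electronic energy at ωB97M-V/def2-TZVP//B3LYP-D3(BJ)/def2-SVP in the gas phase.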